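Which way round do the diazo ester and the alkyne join, and what does the calculation give for each way?

Start with the ring in which the bonds change. It has five atoms, and three of them come from the diazo ester `CC(C)(C)OC(=O)[CH:1]=[N+:3]=[N-:4]`: C1, which bears the ester group and one hydrogen, then N3, then the terminal nitrogen N4. The other two come from the alkyne `FC(F)(F)C[C:9]#[CH:6]`: C9, which carries the side chain ending in the trifluoromethyl group, and C6, the terminal carbon with its hydrogen.

Now look at the ends. The diazo ester offers C1 and N4, the alkyne offers C9 and C6, and each end of one molecule has to meet an end of the other. Once C1 has its partner, the remaining alkyne carbon is left for N4. The ring can close in two ways.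

On the path named substituted carbon at carbon, C1 bonds to C9 and N4 bonds to C6: `CC(C)(C)OC(=O)[CH:1]=[N+:3]=[N-:4].FC(F)(F)C[C:9]#[CH:6]>>CC(C)(C)OC(=O)[C@H:1]1[N:3]=[N:4][CH:6]=[C:9]1CC(F)(F)F`. On the path named substituted carbon at nitrogen, the partners swap, and C1 bonds to C6 while N4 bonds to C9: `CC(C)(C)OC(=O)[CH:1]=[N+:3]=[N-:4].FC(F)(F)C[C:9]#[CH:6]>>CC(C)(C)OC(=O)[C@H:1]1[N:3]=[N:4][C:9](CC(F)(F)F)=[CH:6]1`. Walk round each ring to check. One runs C1, N3, N4, C6, C9 and back to C1; the other runs C1, N3, N4, C9, C6 and back to C1. The names say where the carbon with the side chain ends up: beside carbon C1 or beside nitrogen N4.

Each path forms two bonds. In both rings C1-N3 drops to a single bond, and the link between the two alkyne carbons, drawn triple in the alkyne, is drawn double in the ring. The ester group stays on C1, and the side chain stays on C9. The two paths differ in which atoms meet.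

Three questions are open. How far apart do the reacting atoms stand at each transition state? How high is each barrier? And do the two new bonds of a path keep pace with each other?

Take the saddle points. One optimised structure has C1-C9 at 2.27 Å and N4-C6 at 2.19 Å at the transition state of the substituted carbon at carbon path, and the other has C1-C6 at 2.22 Å and N4-C9 at 2.25 Å at the transition state of the substituted carbon at nitrogen path. Both are s-trans: the carbonyl group on C1 has its oxygen on the side of its bond to C1 away from the double bond C1-N3.

Distances tell one thing and bond orders another. The bond orders are of Wiberg's kind, in the IAO basis, at B3LYP-D3(BJ)/def2-SVP. In those terms, on average the two forming bonds stand at 29% of their change in bond order at the transition state of the substituted carbon at carbon path, and on average the two forming bonds stand at 28% of their change in bond order at the transition state of the substituted carbon at nitrogen path.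

Now the second question, the barriers. Unless something else is named, an energy here is an electronic energy at ωB97M-V/def2-TZVP on geometries from B3LYP-D3(BJ)/def2-SVP in the gas phase and a barrier is counted from the separated molecules. With that convention in place, the barrier in electronic energy above the separated molecules at ωB97M-V/def2-TZVP//B3LYP-D3(BJ)/def2-SVP in the gas phase on the substituted carbon at carbon path, 17.6 kcal/mol, and that on the substituted carbon at nitrogen path, 17.7 kcal/mol, are about the same. Written as a gap, the barrier in electronic energy above the separated molecules at ωB97M-V/def2-TZVP//B3LYP-D3(BJ)/def2-SVP in the gas phase of the substituted carbon at nitrogen path and that of the substituted carbon at carbon path lie 0.1 kcal/mol apart, which counts as about the same. As for a verdict between the two, the substituted carbon at carbon path and the substituted carbon at nitrogen path lie too close to name a winner. The two ring products can be set side by side as well: the reaction energy in electronic energy between the separate, relaxed molecules of the two sides at ωB97M-V/def2-TZVP//B3LYP-D3(BJ)/def2-SVP in the gas phase on the substituted carbon at carbon path, -50.7 kcal/mol, and that on the substituted carbon at nitrogen path, -49.7 kcal/mol, are about the same.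

What, then, sets the two transition states apart? Return to the third question, the balance between the new bonds. At the transition state of the substituted carbon at carbon path, C1-C9 and N4-C6 are about equally far along. Across the two paths, the synchronicity at the transition state of the substituted carbon at carbon path, 0.98, is larger than that at the transition state of the substituted carbon at nitrogen path, 0.90. And where do these saddle points stand on the way from the molecules to the ring? In the calculation, the transition state is early in both paths.

The barrier question can also go to the method behind the geometries: the barrier in electronic energy above the separated molecules at B3LYP-D3(BJ)/def2-SVP in the gas phase on the substituted carbon at carbon path, 12.4 kcal/mol, and that on the substituted carbon at nitrogen path, 13.1 kcal/mol, are about the same.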